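`O=S(=O)(c1ccccc1)[N:1]=[N+:9]=[N-:6].O=C[CH:4]=[CH2:8]`

Notes to self, ring first: the atoms to watch are N1, N9, N6, C4 and C8, five in all, drawn here with their labels: `O=S(=O)(c1ccccc1)[N:1]=[N+:9]=[N-:6].O=C[CH:4]=[CH2:8]>>O=C[C@H:4]1[N:6]=[N:9][N:1](S(=O)(=O)c2ccccc2)[CH2:8]1`.

As drawn, from left to right, this step is a 1,3-dipolar cycloaddition of an azide to an alkene.

On the left stand two separate molecules. The azide is benzenesulfonyl azide, `[N-:6]=[N+:9]=[N:1]S(=O)(=O)c1ccccc1`: an unbranched chain of three nitrogens, N1, N9 and N6, with a formal plus charge on N9 and a formal minus charge on N6. N1 is the nitrogen that carries the phenylsulfonyl group, and N6 is the free end of the chain. The alkene is acrolein, `[CH2:8]=[CH:4]C=O`: C4 and C8 share the double bond, C4 carries the formyl group and one hydrogen, and C8 is a methylene end with two hydrogens.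

On the right stands one molecule, the triazoline `O=C[C@@H:4]1[CH2:8][N:1](S(=O)(=O)c2ccccc2)[N:9]=[N:6]1`, whose ring is made of the three nitrogens and the two alkene carbons. Two bonds are new on this side. N1-C8 forms between the sulfonyl-bearing nitrogen and the methylene end. N6-C4 forms between the free end of the chain and the formyl-bearing carbon. No connection between atoms is lost outright; what goes is double-bond character. C4-C8 drops to a single bond, and N1-N9 drops to a single bond. The formal charges on N9 and N6 are gone as well, and the product is drawn with none. C4 is now a stereocentre, drawn with one definite configuration.

Throughout this class two molecules become one; both reaction energies are differences between the separate, relaxed molecules of the two sides, product side less reactant side; the level is B3LYP-D3(BJ)/def2-SVP in the gas phase, for geometries and harmonic frequencies too; free energies are for ideal gases at 298.15 K, each species at 1 atm. In electronic energy the reaction energy is -24.0 kcal/mol, in free energy -6.9 kcal/mol: this step's correction comes to +17.1 kcal/mol. By itself the entropy term is +14.2 kcal/mol: of two molecules' translation and rotation only one molecule's is left in the product; beside the entropy term stands +2.9 kcal/mol of zero-point energy and thermal enthalpy. Leaving the class aside and counting all 22,021 computed steps in which two molecules become one, none larger than 28 non-hydrogen atoms, around a median of +18.1 kcal/mol, four in five of the corrections lie from +16.1 kcal/mol to +19.7 kcal/mol; so a step of no known class is estimated by its electronic reaction energy plus 18.1 kcal/mol, with 2.0 kcal/mol as the margin. The margin is too narrow for some kinds of joining, though, whose correction is only about 15 kcal/mol. Counting this class alone, 636 steps give a median correction of +17.5 kcal/mol, four in five between +16.6 kcal/mol and +18.5 kcal/mol; this step lies inside that range. Knowing the class sharpens the estimate: add 17.5 kcal/mol to the electronic reaction energy of a further step to reach the one in free energy, margin 1.0 kcal/mol (how far that range reaches from its median); both margins are on the correction between the two kinds of energy, neither on the level's own error. Here the rule by the count of molecules yields -5.9 kcal/mol and the calculation -6.9 kcal/mol: a gap of 1.0 kcal/mol, inside that rule's margin of 2.0 kcal/mol. Worked with the class's median, -24.0 kcal/mol plus 17.5 kcal/mol comes to -6.5 kcal/mol, 0.4 kcal/mol from the computed -6.9 kcal/mol, inside the class's margin of 1.0 kcal/mol; here the class's rule comes nearer.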